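The question: for the step `CCC[N:3](C)C.N#C[CH2:2][Br:4]>>CCC[N+:3](C)(C)[CH2:2]C#N.[Br-:4]`, how high is the barrier, how long are the two changing bonds at the transition state, and what does that transition state look like?

The forecaster reasoned that the lone pair on N3 would attack C2 from the side opposite the bromine. The forecaster pictured the bromide departing in concert with that attack. As drawn, from left to right, this step is a Menshutkin reaction (an amine with an alkyl halide). Partner A is `CCC[N:3](C)C`, which bears N3, and partner B is `N#C[CH2:2][Br:4]`, which bears C2 and Br4. The amine nitrogen N3 carries one propyl group and two methyl groups. C2 is a methylene carbon between the cyano group and the bromine. In the drawn product N3 bears four carbon substituents and a formal positive charge, and the bromine stands alone as bromide. N3-C2 forms and C2-Br4 breaks.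

The forecaster argued that the cyano group on C2 would withdraw electrons and make that carbon more electrophilic. Its pi system should also interact with the p orbital developing on C2 at the transition state. Bromide should be a good leaving group. From these points the forecaster inferred its figure for the barrier. The forecaster reasoned that the forming bond to nitrogen would have to drive the separation of charge. The forecaster expected N3-C2 to be clearly engaged at the transition state and C2-Br4 to be clearly stretched. The forecaster thought that the cyano group would stabilise the planar carbon at the transition state. The forecaster concluded that the transition state would be central.

The calculation fixes the ends of the path with C2-Br4 measuring 1.99 Å at the reactant end of the path and N3-C2 measuring 1.51 Å at the product end of the path. How far apart are the reacting atoms at the saddle point? The optimised structure has N3-C2 measuring 2.26 Å at the transition state. The forecast of 2.05 Å for N3-C2 came out 0.21 Å too short. The same structure has C2-Br4 measuring 2.38 Å. The forecast of 2.45 Å for C2-Br4 came out 0.07 Å too long, which counts as a hit.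

For the progress of the bonds, by bond order is meant the Wiberg bond order in the IAO basis, by charge the IAO charge, at B3LYP-D3(BJ)/ma-def2-SVP (with p functions on hydrogen). The transition state carries a bond order of 0.29 for N3-C2 at the transition state and a bond order of 0.53 for C2-Br4. N3-C2 has covered 29% of the way to its product bond order, and C2-Br4 has covered 44% of the way to its product bond order. The two forming and breaking bonds have made 36% of their change in bond order on average. The calculation adds a synchronicity of 0.80 at the transition state. The blind forecast that the transition state would be central does not hold: the transition state is early. Along the path the bonds change in one stage.

Where does the charge go? The account opens at nitrogen, with a charge of -0.24 e on N3 at the reactant end of the path and a charge of -0.12 e on N3 at the transition state. At the carbon the pair is a charge of -0.29 e on C2 at the reactant end of the path and a charge of -0.19 e on C2 at the transition state. At the bromine the pair is a charge of -0.08 e on Br4 at the reactant end of the path and a charge of -0.47 e on Br4 at the transition state. Partner A has given up 0.34 e of charge at the transition state, and partner B has taken up 0.34 e of charge at the transition state.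

How do the orbitals of the two partners meet? The relevant pair of levels is the HOMO of partner A at -5.7 eV at B3LYP-D3(BJ)/ma-def2-SVP (with p functions on hydrogen) and the LUMO of partner B at -1.8 eV at B3LYP-D3(BJ)/ma-def2-SVP (with p functions on hydrogen). The gap from the HOMO of partner A to the LUMO of partner B at B3LYP-D3(BJ)/ma-def2-SVP (with p functions on hydrogen), 3.9 eV, is smaller than the gap from the HOMO of partner B to the LUMO of partner A at B3LYP-D3(BJ)/ma-def2-SVP (with p functions on hydrogen), 8.5 eV.

Energies come next. What follows is electronic energy at ωB97M-V/def2-TZVP on geometries from B3LYP-D3(BJ)/ma-def2-SVP (with p functions on hydrogen) in a conductor-like polarizable continuum model of acetonitrile wherever nothing else is named, with each barrier counted from the separated molecules; the geometries were optimised in that medium too. What does each partner pay to take its shape at the transition state? The electronic distortion energy of partner A at B3LYP-D3(BJ)/ma-def2-SVP (with p functions on hydrogen) in a conductor-like polarizable continuum model of acetonitrile, 1.1 kcal/mol, is smaller than that of partner B, 17.8 kcal/mol. Against that stands an electronic interaction energy of -17.0 kcal/mol between the two distorted partners at the transition state at B3LYP-D3(BJ)/ma-def2-SVP (with p functions on hydrogen) in a conductor-like polarizable continuum model of acetonitrile. What does the whole step deliver? The calculation reaches a -22.6 kcal/mol reaction energy in electronic energy between the separate, relaxed molecules of the two sides at ωB97M-V/def2-TZVP//B3LYP-D3(BJ)/ma-def2-SVP (with p functions on hydrogen) in a conductor-like polarizable continuum model of acetonitrile.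

Finally, how high is the barrier? On the geometries optimised at B3LYP-D3(BJ)/ma-def2-SVP (with p functions on hydrogen), the saddle point's and those of the minima on both sides, the barrier in electronic energy above the separated molecules in a conductor-like polarizable continuum model of acetonitrile comes to 8.9 kcal/mol at M06-2X/def2-TZVP, 6.1 kcal/mol at PBE0-D3(BJ)/def2-TZVP, 9.9 kcal/mol at ωB97X-D/def2-TZVP and 10.3 kcal/mol at ωB97M-V/def2-TZVP. The blind forecast of 17.0 kcal/mol for the barrier in electronic energy above the separated molecules at ωB97M-V/def2-TZVP//B3LYP-D3(BJ)/ma-def2-SVP (with p functions on hydrogen) in a conductor-like polarizable continuum model of acetonitrile came out 6.7 kcal/mol too high.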